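How long are the forming and breaking bonds at the transition state of this step, and how high is its barrier? The reaction as drawn is `Brc1c[n:1]c2n(cc(c2c1)CN1CCCCC1)CCCC.[CH3:7][Br:5]>>N1(Cc2c3cc(Br)c[n+:1](c3n(CCCC)c2)[CH3:7])CCCCC1.[Br-:5]`. What happens here is a substitution of halide by a pyridine-type nitrogen.

The substrate is a fused pair of rings, one of five atoms and one of six. The six-membered ring holds N1 and carries the bromine on a ring carbon. The five-membered ring holds a second nitrogen, which bears a butyl chain, and a ring carbon with a methylene group that links to the nitrogen of a piperidine ring. Of the three nitrogens in the substrate, N1 alone changes its bonds in the drawing. It has two ring neighbours: a carbon with one hydrogen, and the fusion carbon that also bonds to the butyl-bearing nitrogen. In the bromomethane, C7 carries three hydrogens and Br5. One bond forms, N1-C7, and one breaks, C7-Br5. In the product, N1 bears a formal positive charge and the methyl group, and Br5 stands apart as bromide.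

What are the lengths of these two bonds at the transition state, and on either side of it? The bromomethane has C7-Br5 measuring 1.94 Å at the reactant end of the path. The saddle point shows 1.92 Å for N1-C7 and 2.49 Å for C7-Br5 at the saddle. The methylated product has N1-C7 measuring 1.48 Å at the product end of the path.

Here, Wiberg bond orders and charges stem from GFN2-xTB. How far has each bond changed at the saddle point? The calculation shows N1-C7 with a bond order of 0.39 at the saddle point and C7-Br5 with a bond order of 0.54. Which partner gives electrons? On the charges, the substrate has given up charge at the transition state, and the bromomethane has taken up charge at the transition state.

What remains is the height. Behind the energies and coordinates stands OrbMol v2, which is a neural network potential. In this text, the zero is the complex of the two partners, with gas-phase free energy (low modes after Grimme, 298 K, 1 atm), where nothing else is named. The calculation gives the step a 37.6 kcal/mol barrier. The path began from one starting conformer. The potential imitates ωB97M-V in def2-TZVPD.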